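What happens, bond by bond, in the step `C1CC1[N+:4](=[CH2:9])[O-:7].[CH2:8]=[S:3]>>C1CC1[N:4]1[CH2:9][S:3][CH2:8][O:7]1`, and how high is its barrier?

Partner A is `[CH2:9]=[N+:4]([O-:7])C1CC1`, which bears N4, O7 and C9, and partner B is `[CH2:8]=[S:3]`, which bears S3 and C8. N4 carries the cyclopropyl group and a formal positive charge, and O7 carries a formal negative charge. C9 is a methylene end joined to N4 by a double bond. C8 is a methylene end as well, joined to S3 by a double bond. The cyclopropyl group is the only substituent near the reacting atoms, and it stands on N4.

The step drawn here, read from left to right, is a 1,3-dipolar cycloaddition of a nitrone to a thiocarbonyl group.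

Two bonds form, C9-S3 and O7-C8, and they close a five-membered ring of N4, C9, S3, C8 and O7. C9-N4 drops to a single bond, and S3-C8 drops to a single bond. N4-O7 is drawn as a single bond on both sides.

Does the path pass through one stage or through several? The path runs in one stage. How long are the new bonds at the saddle point? The optimised structure has 2.54 Å for C9-S3 and 2.01 Å for O7-C8 at the transition state. For comparison, the ring in the product has C9-S3 at 1.88 Å at the product end of the path and O7-C8 at 1.44 Å.

Here by bond order is meant the Wiberg bond order in the IAO basis, by charge the IAO charge, at B3LYP-D3(BJ)/def2-SVP. How far has each new bond come on that measure? C9-S3 has made 26% of its change in bond order at the transition state, and O7-C8 has made 32% of its change in bond order. The saddle point is early, and the two forming bonds have made 29% of their change in bond order on average at the transition state. The step has a synchronicity of 0.89 at the transition state. And the bonds that the partners bring along? At the saddle point the calculation has C9-N4 with a bond order of 1.46 at the transition state, S3-C8 with a bond order of 1.56 and N4-O7 with a bond order of 1.20.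

Which partner gives electrons? Partner A has given up 0.14 e of charge at the transition state, and partner B has taken up 0.14 e of charge at the transition state. The frontier orbitals belong beside this: the gap from the HOMO of partner B to the LUMO of partner A at B3LYP-D3(BJ)/def2-SVP, 5.5 eV, is larger than the gap from the HOMO of partner A to the LUMO of partner B at B3LYP-D3(BJ)/def2-SVP, 3.6 eV.

What does it cost to bend each partner into shape? Energies are given in electronic energy at ωB97M-V/def2-TZVP//B3LYP-D3(BJ)/def2-SVP in the gas phase, unless something else is named, and a barrier is counted from the complex of the two partners. For the bending, the electronic distortion energy of partner A at B3LYP-D3(BJ)/def2-SVP in the gas phase, 6.8 kcal/mol, is larger than that of partner B, 4.6 kcal/mol. Set beside that cost stands an electronic interaction energy of -19.9 kcal/mol between the two distorted partners at the transition state at B3LYP-D3(BJ)/def2-SVP in the gas phase.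

How high is the step? The calculation gives a barrier of 2.2 kcal/mol in electronic energy above the complex of the two partners at ωB97M-V/def2-TZVP//B3LYP-D3(BJ)/def2-SVP in the gas phase. Where does it end? The step closes with a reaction energy of -24.4 kcal/mol in electronic energy between the minima at the two ends of the path at ωB97M-V/def2-TZVP//B3LYP-D3(BJ)/def2-SVP in the gas phase.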